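The reaction as drawn is `O=[C:4]1[CH2:7][C@:3](C2CCCC2)(C(F)(F)F)[O:5]1>>O=[C:4]=[O:5].FC(F)(F)[C:3](C1CCCC1)=[CH2:7]`. The step drawn here, read from left to right, is a loss of carbon dioxide from a beta-lactone ([2+2] cycloreversion to an alkene). The trifluoromethyl group and the cyclopentyl group both sit on C3, which is also bonded to O5 and to the methylene carbon C7. With these four different partners, C3 is a stereocentre as drawn. C4 is the carbonyl carbon of the lactone: it carries an oxygen outside the ring and is bonded to O5 and C7. The lactone ring has four members, three carbons and one oxygen. Two bonds of this ring break, C7-C4 and C3-O5. In the same step, C7-C3 rises to a double bond, and O5-C4 rises to a double bond. One product is carbon dioxide, built from C4, O5 and the carbonyl oxygen. The other is an alkene with C3 at one end of its double bond and C7 as a methylene end, and this alkene holds no stereocentre. No structure was relaxed in a solvent model: each such model acts on the gas-phase geometries as they are; each barrier stands above the reactant at its lowest located minimum; the level is B3LYP-D3(BJ)/def2-SVP throughout, and the kind of energy is electronic. For this step a barrier of 39.1 kcal/mol in the gas phase stands beside one of 38.3 kcal/mol in a conductor-like polarizable continuum model of toluene: the change of medium shifts the barrier by -0.8 kcal/mol. With 172 steps of this class counted, the median shift of the barrier is -2.1 kcal/mol; eight of ten lie between -3.5 kcal/mol and -0.3 kcal/mol; this step, itself counted, lies within that span. When a further step of the class is taken up, the class's rule gives that step's barrier in the conductor-like model of toluene as the one in the gas phase less 2.1 kcal/mol; the margin that goes with the estimate is 1.8 kcal/mol (so far does the span reach from its median); such a margin leaves the continuum model's own error aside; with 1.8 kcal/mol of margin on 2.1 kcal/mol, eight cases of ten share the sign of the shift, while its size runs from -3.5 kcal/mol to -0.3 kcal/mol. On the present step 39.1 kcal/mol less 2.1 kcal/mol comes out at 37.0 kcal/mol; the calculation in the conductor-like model of toluene gives 38.3 kcal/mol, and that leaves 1.3 kcal/mol, inside the margin; with nothing taken off the gap would be 0.8 kcal/mol: on this step the rule does worse than leaving the barrier as it is.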